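`CC(C)/[CH:1]=[S+:3]/[O-:7].C[C:9]#[C:6]C=O`

Two new bonds have to be made, C1-C9 and O7-C6; in the same step C1-S3 drops to a single bond and C9-C6 drops to a double bond. The molecule that supplies C1, S3 and O7 is the sulfine `CC(C)/[CH:1]=[S+:3]/[O-:7]`. Its chain of three atoms runs from C1 through S3 to O7; S3 carries the formal positive charge and O7 the formal negative charge. C1 bears one hydrogen and an isopropyl group, and as drawn the isopropyl group stands trans to O7 across the carbon-sulfur double bond. The other molecule is the alkyne `C[C:9]#[C:6]C=O`, an aldehyde whose triple bond lies between C9 and C6. C9 carries a methyl group. C6 carries the formyl group, so the carbonyl carbon of the aldehyde is bonded directly to the triple bond. The two molecules meet end to end: C1 and O7, the two ends of the three-atom chain, reach C9 and C6, the two ends of the triple bond. The reacting atoms C1, S3, O7, C6 and C9 make up a ring of five at the transition state. The product is `CC(C)[C@@H:1]1[S:3][O:7][C:6](C=O)=[C:9]1C`, a neutral five-membered ring in which sulfur and oxygen are neighbours. Walking round it from C1, one meets S3, O7, C6, C9 and then C1 again. C1 is now a saturated stereocentre, still holding its hydrogen and its isopropyl group, and it is flanked by S3 and C9. The methyl group stays on C9, the ring carbon joined to C1. The formyl group stays on C6, the ring carbon joined to O7. S3 and O7 carry no formal charge in the product, and the two atoms remain bonded to each other as ring members.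

This reaction's class has a card, which rests on 39 reactions of our own computing; each is, as drawn, a 1,3-dipolar cycloaddition of a sulfine (a thiocarbonyl oxide) to an alkyne, and has a path that joins its two ends; all of them pair a thiocarbonyl S-oxide with an internal alkyne, and vary in the group trans to the oxygen on the thiocarbonyl S-oxide's hydrogen-bearing carbon and in the group on the triple bond across from the methyl group. A barrier counts from the separated molecules; all energies are electronic, at ωB97M-V/def2-TZVP//B3LYP-D3(BJ)/def2-SVP in the gas phase. On the card the middle eight tenths of the barriers run from 17.9 kcal/mol to 24.1 kcal/mol, around a median of 21.2 kcal/mol. The card's test on itself: each member is left out in turn and given the median of the others; the mean absolute error is 2.0 kcal/mol, and 49% of the estimates lie within two kcal/mol. For this reaction the estimate, the median of the other members, is 21.3 kcal/mol. The calculation gives a barrier of 21.2 kcal/mol. That lies inside the span of the card's middle eight tenths. At 0.1 kcal/mol too high, the estimate's miss is smaller than the card's mean error of 2.0 kcal/mol. At the saddle point, C1-C9 measures 2.16 Å to 2.31 Å in eight of ten of the card's reactions, 2.28 Å by the card's estimate and 2.15 Å in the calculation; O7-C6 measures 2.09 Å to 2.28 Å in eight of ten of the card's reactions, 2.20 Å by the card's estimate and 2.24 Å in the calculation. As judged by how far its bonds have changed, the saddle point is early.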